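Take the step as drawn, `CC[C:3]#[N+:2][CH2-:4].CS[C:8](C)=[CH2:6]>>CC[C:3]1=[N:2][CH2:4][C@@:8](C)(SC)[CH2:6]1`, and look at which groups sit on the reacting atoms. In the first molecule N2 stands between C3 and C4: C3 carries an ethyl group, and C4 is a bare methylene end with the formal negative charge. In the second molecule C8 bears a methyl group and a methylthio group, and C6 is a bare methylene end. Two bonds form, C3-C6 and C4-C8. The product, `CCC1=NC[C@@](C)(SC)C1`, holds a five-membered ring. The step drawn here, read from left to right, is a 1,3-dipolar cycloaddition of a nitrile ylide to an alkene.

What would you expect from the structures alone? The forecaster reasoned that C4 should hold a high-lying occupied orbital and should react fastest with an electron-poor alkene. It reasoned that the sulfur lone pair would push density into this double bond and weaken that orbital interaction. The forecaster argued that the accepting orbital should be largest at C8, which would suit C4 bonding there. It expected a cost in the approach of C4 to a carbon with two substituents already on it. Sulfur should also help with the partial charge developing at C8.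

And the whole step? The forecaster reasoned that two pi bonds would give way to two new carbon-carbon sigma bonds and that the charge separation would vanish. It expected the lost conjugation between sulfur and the alkene and the new quaternary carbon at C8 to take some energy back.

So how high is the barrier? What follows is electronic energy at ωB97M-V/def2-TZVP on geometries from B3LYP-D3(BJ)/def2-SVP in the gas phase, with each barrier counted from the separated molecules, wherever nothing else is named. For this saddle point you get a 6.4 kcal/mol barrier in electronic energy above the separated molecules at ωB97M-V/def2-TZVP//B3LYP-D3(BJ)/def2-SVP in the gas phase. The blind forecast of 13.0 kcal/mol for the barrier in electronic energy above the separated molecules at ωB97M-V/def2-TZVP//B3LYP-D3(BJ)/def2-SVP in the gas phase was 6.6 kcal/mol too high.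

From where do you count? The other zero gives a 13.2 kcal/mol barrier in electronic energy above the complex of the two partners at ωB97M-V/def2-TZVP//B3LYP-D3(BJ)/def2-SVP in the gas phase. How far apart do the two zeros lie? Counted from the complex of the two partners the barrier in electronic energy at B3LYP-D3(BJ)/def2-SVP in the gas phase is 8.7 kcal/mol higher than counted from the separated molecules. The depth of the complex is no sharp number here: in a double-zeta basis close partners borrow each other's basis functions, and that lowers both the complex and the transition state by a few kcal/mol against the separated molecules.

What does the level of theory do? One set of structures, the saddle point and the minima on both sides as optimised at B3LYP-D3(BJ)/def2-SVP, gives a barrier in electronic energy above the separated molecules in the gas phase of 3.2 kcal/mol at B3LYP-D3(BJ)/def2-SVP, 9.1 kcal/mol at B3LYP/6-31G(d), 2.0 kcal/mol at B3LYP-D3(BJ)/6-31G(d), 6.8 kcal/mol at ωB97X-D/6-311+G(d,p) and 6.4 kcal/mol at ωB97M-V/def2-TZVP. With B3LYP-D3(BJ)/def2-SVP as the reference, B3LYP/6-31G(d)//B3LYP-D3(BJ)/def2-SVP gives a barrier, counted from the separated molecules, that is 5.9 kcal/mol higher, in electronic energy in the gas phase. Then with B3LYP-D3(BJ)/def2-SVP as the reference, B3LYP-D3(BJ)/6-31G(d)//B3LYP-D3(BJ)/def2-SVP gives a barrier, counted from the separated molecules, that is 1.2 kcal/mol lower, in electronic energy in the gas phase. Finally, with B3LYP-D3(BJ)/def2-SVP as the reference, ωB97X-D/6-311+G(d,p)//B3LYP-D3(BJ)/def2-SVP gives a barrier, counted from the separated molecules, that is 3.6 kcal/mol higher, in electronic energy in the gas phase.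

Where does the step lead? The path ends on a reaction energy that comes to -70.2 kcal/mol in electronic energy between the minima at the two ends of the path at ωB97M-V/def2-TZVP//B3LYP-D3(BJ)/def2-SVP in the gas phase. The calculation also has a reaction energy that comes to -61.8 kcal/mol in electronic energy between the minima at the two ends of the path at B3LYP-D3(BJ)/def2-SVP in the gas phase. It further records a reaction energy that comes to -78.0 kcal/mol in electronic energy between the separate, relaxed molecules of the two sides at ωB97M-V/def2-TZVP//B3LYP-D3(BJ)/def2-SVP in the gas phase. The blind forecast of -57.0 kcal/mol for the reaction energy in electronic energy between the separate, relaxed molecules of the two sides at ωB97M-V/def2-TZVP//B3LYP-D3(BJ)/def2-SVP in the gas phase was 21.0 kcal/mol too high.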